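`COc1cc2c(cc1C(F)(F)F)N(C(=O)N(C[CH:4]=[CH2:8])c1cc(OC(F)(F)F)cc(C)[c:1]1)CC2`

How far apart do C8 and C1 stand at the transition state of this ring closure? The step as drawn is `COc1cc2c(cc1C(F)(F)F)N(C(=O)N(C[CH:4]=[CH2:8])c1cc(OC(F)(F)F)cc(C)[c:1]1)CC2>>COc1cc2c(cc1C(F)(F)F)N(C(=O)N1C[CH:4][CH2:8][c:1]3c(C)cc(OC(F)(F)F)cc31)CC2`. As drawn, the step is a six-membered ring closure by an aryl radical on an allyl group. In the reactant, C1 is the radical centre of the aromatic ring, and C4 and C8 are the two carbons of the terminal double bond of the allyl group, with C8 as its methylene end. One ring carbon next to C1 bears a methyl group; the other bears the nitrogen that also carries the allyl group. The same ring holds a trifluoromethoxy group. Across the drawing, C8-C1 forms and C8-C4 becomes single, and the product carries its radical centre on C4. Three questions arise from these structures. How long is the forming bond at the saddle point? How much has the double bond changed there? What does the closure cost, and where does the step finish in energy?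

The computed structure shows C8-C1 measuring 2.34 Å in the transition structure, beside C8-C4 of length 1.34 Å in the transition state. The double bond of the allyl group stands at C8-C4 at 1.32 Å in the path's first minimum. Set against these are C8-C1 at 1.51 Å at the path's product end and C8-C4 at 1.49 Å at the product end of the path.

Energies come next: gas-phase electronic energy is meant, measured from the starting minimum. Coordinates and energies were computed with a neural network potential named OrbMol v2. The closure faces a barrier of 3.7 kcal/mol. The step as a whole comes with a reaction energy of -40.6 kcal/mol between the minima at either end. The path started from a single starting conformer. The potential approximates ωB97M-V/def2-TZVPD.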